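`N[c:6]1[nH][n:8][n:4][cH:1]1`

Three atoms make up the ring in which the bonds change: C6, C1 and the hydrogen H1. In the reactant `N[c:6]1[nH][n:8][n:4][cH:1]1`, C6 and C1 belong to a five-membered ring of two carbons and three nitrogens. C6 carries an amino group and is bonded to C1. C1 carries H1 and is bonded to the nitrogen N4, which in turn is bonded to N8.

The product `N[CH+:6]N[N-:8][N+:4]#[C-:1]` is an open chain. Reading one drawing against the other gives the list of changes. C6-C1 breaks, and with it the five-membered ring opens. C1-H1 breaks, and C6-H1 forms, so the hydrogen moves from one carbon to its neighbour. C1 ends as the terminal atom of the chain, held by N4 alone, and C6 ends with the former H1, the amino group and the ring's former nitrogen.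

Several things are open. Does the ring open while the hydrogen moves, or does one change come ahead of the other? Where on the path does the transition state lie? How high is the climb?

Two conventions are needed to follow the path. On the bonds, the charges are IAO charges and the bond orders are of Wiberg's kind, in the IAO basis. On the energies, unless something else is named, an energy here is an electronic energy at B3LYP-D3(BJ)/def2-SVP in the gas phase, and a barrier is counted from the minimum at the reactant end of the path.

The matter of sequence is taken up at the ring bond and the new bond to hydrogen. The calculation finds that along the path C6-C1 changes before C6-H1. For the old bond to hydrogen it finds that along the path C1-H1 lags behind C6-C1.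

What do the three atoms look like in the middle of the stretch? The things to look at are the distance between the two carbons and the place of H1 between them. The calculation gives this state of the molecule: 50% into the stretch of the path in which the bonds change, the electronic energy at B3LYP-D3(BJ)/def2-SVP in the gas phase stands at 98.1 kcal/mol above the minimum at the reactant end of the path; C6-H1 is 1.93 Å long (bond order 0.07), C1-H1 is 1.12 Å long (0.85), C6-C1 is 2.24 Å long (0.50).

Where does the top of the path come? According to the calculation, the transition state comes at 59% of the stretch of the path in which the bonds change. At that place the three changes can be held against one another: at the transition state, C6-H1 is less advanced than C6-C1, and at the transition state, C1-H1 and C6-H1 are about equally far along.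

How high is that top? For the path itself the calculation gives a 104.7 kcal/mol barrier in electronic energy above the minimum at the reactant end of the path at B3LYP-D3(BJ)/def2-SVP in the gas phase. A second treatment of the energy on the same geometries gives a 112.0 kcal/mol barrier in electronic energy above the minimum at the reactant end of the path at ωB97M-V/def2-TZVP//B3LYP-D3(BJ)/def2-SVP in the gas phase.

Beyond the top, the question is where the hydrogen comes to rest and what remains between the two carbons. The end of the stretch is the place to look at C6 with its new hydrogen, at C1 at the end of the chain, and at the energy of the opened molecule. There the calculation gives the following: 98% into the stretch of the path in which the bonds change, the electronic energy at B3LYP-D3(BJ)/def2-SVP in the gas phase stands at 75.0 kcal/mol above the minimum at the reactant end of the path; C6-H1 is 1.09 Å long (bond order 0.86), C1-H1 is 1.86 Å long (0.07), C6-C1 is 2.67 Å long (0.12).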